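Read from the structures in `C[N-:5][N+:4]#[C:7]C(F)(F)F.CC(=O)N[C:8](C)=[CH2:2]>>CC(=O)N[C@:8]1(C)[C:7](C(F)(F)F)=[N:4][N:5](C)[CH2:2]1`, C7 carries a trifluoromethyl group and is triply bonded to N4, which bears the formal positive charge. N5 carries a methyl group and the formal negative charge. In the other partner, C8 bears a methyl group and an acetamido nitrogen, while C2 is a bare methylene end. The step drawn here, read from left to right, is a 1,3-dipolar cycloaddition of a nitrile imine to an alkene. The bonds C7-C8 and N5-C2 form, so the reacting atoms close a ring of five atoms: C7, N4, N5, C2 and C8. C8-C2 drops to a single bond, and C7-N4 goes from a triple bond to a double bond.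

The forecaster reasoned that the trifluoromethyl group would drain density from the dipole and that the amide nitrogen would push density into the alkene. That polarization would steer N5 toward C8 and C7 toward C2. The forecaster argued that joining C7 to C8 would forgo the best orbital pairing and would build a quaternary carbon next to the trifluoromethyl-bearing end. It expected a barrier somewhat above that of a well-matched case. The forecaster reasoned that the dipole should release energy as its triple bond and the alkene's pi bond give way to two new sigma bonds and a carbon-nitrogen double bond. It thought that the lost conjugation between amide nitrogen and alkene and the quaternary centre at C8 would trim that release.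

From here on, energies are given in electronic energy at ωB97M-V/def2-TZVP//B3LYP-D3(BJ)/def2-SVP in the gas phase and a barrier is counted from the complex of the two partners, unless something else is named. The calculation assigns this saddle point a barrier that comes to 16.7 kcal/mol above the complex of the two partners, in electronic energy at ωB97M-V/def2-TZVP//B3LYP-D3(BJ)/def2-SVP in the gas phase. On its height, the blind forecast of 13.0 kcal/mol for the barrier in electronic energy above the complex of the two partners at ωB97M-V/def2-TZVP//B3LYP-D3(BJ)/def2-SVP in the gas phase was 3.7 kcal/mol too low. The same structures can be taken through several levels of theory. On the geometries optimised at B3LYP-D3(BJ)/def2-SVP, the saddle point's and those of the minima on both sides, the barrier in electronic energy above the complex of the two partners in the gas phase comes to 15.0 kcal/mol at B3LYP-D3(BJ)/def2-SVP, 16.3 kcal/mol at B3LYP/6-31G(d), 14.2 kcal/mol at PBE0-D3(BJ)/def2-TZVP, 16.8 kcal/mol at ωB97X-D/6-311+G(d,p) and 16.7 kcal/mol at ωB97M-V/def2-TZVP. The other values can each be set against the value at the level of the geometries. First, in electronic energy in the gas phase, the change from B3LYP-D3(BJ)/def2-SVP to B3LYP/6-31G(d)//B3LYP-D3(BJ)/def2-SVP raises the barrier, counted from the complex of the two partners, by 1.3 kcal/mol. Next, in electronic energy in the gas phase, the change from B3LYP-D3(BJ)/def2-SVP to PBE0-D3(BJ)/def2-TZVP//B3LYP-D3(BJ)/def2-SVP moves the barrier, counted from the complex of the two partners, by 0.8 kcal/mol: the two values count as about the same. Third, in electronic energy in the gas phase, the change from B3LYP-D3(BJ)/def2-SVP to ωB97X-D/6-311+G(d,p)//B3LYP-D3(BJ)/def2-SVP raises the barrier, counted from the complex of the two partners, by 1.8 kcal/mol.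

Four continuum media remain, each applied to the same saddle point and its complex. The barrier, counted from the complex of the two partners, moves by 0.0 kcal/mol on the way from the gas phase into a conductor-like polarizable continuum model of acetonitrile, at B3LYP-D3(BJ)/def2-SVP, in electronic energy: the two values count as about the same, and the barrier, counted from the complex of the two partners, moves by 0.2 kcal/mol on the way from the gas phase into the SMD (solvation model based on density) continuum model of acetonitrile, at B3LYP-D3(BJ)/def2-SVP, in electronic energy: the two values count as about the same. For the other solvent, the barrier, counted from the complex of the two partners, moves by 0.0 kcal/mol on the way from the gas phase into a conductor-like polarizable continuum model of toluene, at B3LYP-D3(BJ)/def2-SVP, in electronic energy: the two values count as about the same, and the barrier, counted from the complex of the two partners, moves by 0.0 kcal/mol on the way from the gas phase into the SMD (solvation model based on density) continuum model of toluene, at B3LYP-D3(BJ)/def2-SVP, in electronic energy: the two values count as about the same.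

Beyond the saddle point the path leads to the closed ring of `CC(=O)N[C@@]1(C)CN(C)N=C1C(F)(F)F`. The geometry's own level gives a reaction energy of -54.4 kcal/mol between the minima at the two ends of the path, in electronic energy at B3LYP-D3(BJ)/def2-SVP in the gas phase. The step has a reaction energy of -62.2 kcal/mol between the minima at the two ends of the path, in electronic energy at ωB97M-V/def2-TZVP//B3LYP-D3(BJ)/def2-SVP in the gas phase. The blind forecast of -48.0 kcal/mol for the reaction energy in electronic energy between the minima at the two ends of the path at ωB97M-V/def2-TZVP//B3LYP-D3(BJ)/def2-SVP in the gas phase was 14.2 kcal/mol too high.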